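`CC(C)(c1ccc(Cl)cc1)[C:3]#[CH:7].C[S:5][OH:1]`

Groups at the reacting atoms come before anything else. C3 is the inner carbon of a terminal alkyne, and its neighbour outside the triple bond is a quaternary carbon bearing two methyl groups and a para-chlorophenyl ring. C7 is the terminal alkyne carbon and carries one hydrogen. In the other molecule, S5 bears a methyl group and O1, and O1 bears H1. The alkyne is `C#CC(C)(C)c1ccc(Cl)cc1` and the sulfenic acid is `CSO`; the whole step, with labels, is `CC(C)(c1ccc(Cl)cc1)[C:3]#[CH:7].C[S:5][OH:1]>>CC(C)(c1ccc(Cl)cc1)[C:3](=[CH2:7])[S@:5](C)=[O:1]`. As drawn, from left to right, this step is a syn addition of a sulfenic acid to an alkyne over five centres, giving the vinyl sulfoxide.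

Five atoms take part in the drawn changes: C3, C7, S5, O1 and H1. On the hydrogen side, O1-H1 breaks and C7-H1 forms, which moves H1 from oxygen to the terminal carbon. On the sulfur side, C3-S5 forms, joining S5 to the inner alkyne carbon, the one next to the quaternary carbon. C7-C3 drops to a double bond. The new molecule is `[CH2:7]=[C:3]([S@:5](C)=[O:1])C(C)(C)c1ccc(Cl)cc1`: C3 now bears S5 and the quaternary carbon, C7 is a methylene end with the former H1 as one of its two hydrogens, and S5 bears the methyl group, C3 and a doubly bonded O1, with its configuration drawn as a defined stereocentre.

Electronic energies in the gas phase, barriers from the separated molecules; both levels on geometries from B3LYP-D3(BJ)/def2-SVP. At M06-2X/def2-TZVP this step's barrier is 10.3 kcal/mol, at ωB97M-V/def2-TZVP 9.6 kcal/mol: a move by -0.7 kcal/mol. Over 338 steps of the class, computed alike, that change has a median of -0.6 kcal/mol; its middle eight tenths run from -1.1 kcal/mol to -0.3 kcal/mol: this step lies inside that span. For a next step computed alike, put the ωB97M-V/def2-TZVP barrier at the M06-2X/def2-TZVP barrier plus the class's median, allowance 0.5 kcal/mol: in the class itself that held for eight of ten or more of the steps. The bare distance between this step's two barriers is 0.7 kcal/mol; the sum with the median, 9.7 kcal/mol, is 0.1 kcal/mol off, within the allowance. The 338 steps counted include this step.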